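Which groups sit on the reacting atoms of `C[C:7](C)=[N+:8](C(F)F)[B-:5](F)(F)[CH2:4][CH:1]=[CH2:6]>>C[C:7](C)([CH2:6][CH:1]=[CH2:4])[N:8](C(F)F)[B:5](F)F`?

As drawn, from left to right, this step is a transfer of the allyl group from boron to the imine carbon within the adduct of an allylborane with an imine, over a ring of six, giving an aminoborane.

What surrounds the two carbons of the new bond? C7 carries two methyl groups and is doubly bonded to N8. C6 is the methylene end of the allyl group, and its neighbour C1 carries one hydrogen. The third carbon of that group, C4, is the methylene bound to B5.

Where do the formal charges stand as drawn? In the adduct, N8 bears the positive charge and B5 the negative one. N8 also holds a difluoromethyl group, and B5 holds two fluorines. In the aminoborane, N8 and B5 carry no formal charge.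

Which bonds change? C6-C7 forms and C4-B5 breaks. C1-C4 rises to a double bond, C6-C1 drops to a single bond, and N8-C7 drops to a single bond.

What do the two end atoms of the broken and the new bond look like in the product? C7 is bonded to three carbons and N8. B5 has three neighbours, two fluorines and N8. C4 is the methylene end of the double bond.

Every barrier is taken from the reactant at its lowest located minimum; the level is B3LYP-D3(BJ)/def2-SVP throughout, and the kind of energy is electronic; the geometries are those optimised in the gas phase, and a solvent model enters by single-point energies on them. The path computed for this step runs through the boat saddle point.

For this step the calculation gives a barrier of 13.5 kcal/mol in the gas phase and of 16.5 kcal/mol in a conductor-like polarizable continuum model of acetonitrile: the change of medium shifts the barrier by +3.0 kcal/mol.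

Across the 81 steps counted in this class, eight of ten shifts lie from +0.9 kcal/mol to +3.2 kcal/mol, around a median of +2.1 kcal/mol; this step belongs to those counted and lies within that span.

With a further step of the class in view, add 2.1 kcal/mol to its barrier in the gas phase to estimate the one in the conductor-like model of acetonitrile; the margin that goes with the estimate is 1.2 kcal/mol, the farthest that the span runs from its median; the margin is as wide as the shift scatters in the class and says nothing of a model's accuracy; more than half of the median shift is margin here (1.2 kcal/mol of 2.1 kcal/mol): the direction carries to a further step, the size much less so.

For the step at hand, 13.5 kcal/mol plus 2.1 kcal/mol gives 15.6 kcal/mol; the barrier computed in the conductor-like model of acetonitrile is 16.5 kcal/mol, and that leaves 0.9 kcal/mol, inside the margin; with nothing added the gap would be 3.0 kcal/mol.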